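`O=[C:9]1[CH2:5][CH:6]=[CH:4][CH2:3][O:1]1>>O=[C:9]=[O:1].[CH2:5]=[CH:6][CH:4]=[CH2:3]`

`C[C:6]1=[CH:4][CH2:3][O:1][C:9](=O)[CH2:5]1>>C[C:6]([CH:4]=[CH2:3])=[CH2:5].O=[C:9]=[O:1]`

Each of the two reactions drawn here, read from left to right, is a retro-hetero-Diels-Alder loss of carbon dioxide from a 3,6-dihydro-2-pyranone to a diene.

The hydrogen member and the methyl member share one six-membered ring, built from O1, C3, C4, C6, C5 and C9. In each, C9 is the carbonyl carbon of a cyclic ester, bonded to the ring oxygen O1 and to the methylene carbon C5; C3 is another methylene carbon, bonded to O1; and C4 and C6 are joined by the ring's double bond. Two bonds break in both members: C5-C9 and C3-O1. C5-C6 and C4-C3 each rise to a double bond, C6-C4 drops to a single bond, and O1-C9 rises to a double bond. The one group that is changed sits on C6: the hydrogen member carries a hydrogen there, the methyl member a methyl group. C6 keeps all its neighbours and is bonded directly to C5, an atom of the breaking C5-C9 bond. The products are carbon dioxide, from C9 and O1 with the carbonyl oxygen, and a diene: butadiene for the hydrogen member, and for the methyl member the same chain with the methyl group on C6.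

Gaps of 1.0 kcal/mol or less are left uncalled; both kinds of energy rest on the geometries computed at B3LYP-D3(BJ)/def2-SVP, and the harmonic frequencies are computed there too; the two barriers have one kind of zero: the reactant at its lowest located minimum; every barrier below is computed at B3LYP-D3(BJ)/def2-SVP in the gas phase; the free energies are for 298.15 K, each molecule taken as an ideal gas at 1 atm.

In electronic energy one finds a barrier of 40.3 kcal/mol for the hydrogen member and of 38.8 kcal/mol for the methyl member: the two lie 1.5 kcal/mol apart, and the methyl member has the lower barrier.

In free energy, the hydrogen member has a barrier of 38.5 kcal/mol and the methyl member one of 36.5 kcal/mol; the gap is 2.0 kcal/mol, and the lower barrier is the methyl member's.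

The hydrogen member's barrier moves by -1.8 kcal/mol from electronic energy to free energy, the methyl member's by -2.3 kcal/mol; with its sign, as the methyl member's barrier less the hydrogen member's, the gap reads -1.5 kcal/mol and then -2.0 kcal/mol: a move of 0.5 kcal/mol.

Over 387 counted pairs, made of 306 reactions of this class, the median size of a barrier's move is 2.1 kcal/mol, that of a gap's move 0.5 kcal/mol; 1.1 kcal/mol or less holds for eight of ten gaps; counted over the 267 pairs whose gap is called in electronic energy: the same order in free energy in 242, the other order in 1, too close to call in 24; this pair is one of those counted.

For a further pair of this class, the gap in free energy is estimated as the gap in electronic energy, plus or minus 1.1 kcal/mol in eight cases of ten; against a gap's 0.5 kcal/mol, a barrier's own median move is 2.1 kcal/mol: twice as much or more; none of these numbers says how accurate the harmonic treatment is.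

With 0.5 kcal/mol, the move of this pair's gap lies within the 1.1 kcal/mol that eight of ten keep; and the order stands: the lower barrier is the methyl member's in electronic energy and in free energy.

How often such an estimate holds was counted on some computed cases of the class; for further cases it may hold less often.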